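Start with what the forecaster could see, and with what it could not. It had the two structures, the bonds that change, the level and the medium in front of it, and it had no number of the calculation. You are in the same seat for the next few minutes. Here is the reaction as drawn: `CC(C)[C:8](=[O:9])[CH:1]=[C:10]=[O:3].C[C:6]#[C:4]C>>CC(C)[c:8]1[o:9][c:6](C)[c:4](C)[c:10](=[O:3])[cH:1]1`. As drawn, from left to right, this step is a [4+2] cycloaddition of an alpha-oxoketene with an alkyne to a 4H-pyran-4-one. Partner A is `CC(C)[C:8](=[O:9])[CH:1]=[C:10]=[O:3]`, which bears C1, O3, C8, O9 and C10, and partner B is `C[C:6]#[C:4]C`, which bears C4 and C6. Two bonds form: O9-C6 and C10-C4. The product drawn on the right carries a six-membered ring.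

What would you expect from the drawing alone? The forecaster reasoned that the flat, conjugated product would be a strongly stabilised end point. It concluded that a step so strongly downhill should reach its transition state early, with the second bond barely begun and the ring far from formed. Which bond should lead? The forecaster judged that the central ketene carbon C10 would be the most electrophilic site, and that the alkyne carbons would be nucleophilic. So C10-C4 should be well advanced at the transition state, and O9-C6 should still span a wide distance. The forecaster thought the carbonyl oxygen a poor nucleophile toward an unactivated alkyne carbon. And how high should the climb be? The forecaster reasoned that a strongly electrophilic ketene carbon would be meeting a stiff and only modestly activated alkyne, and it guessed its barrier from that pairing, counted from the complex of the partners.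

Now to the calculation. It locates a saddle point with a single imaginary frequency of 363i cm-1. The path runs in one stage. How far apart are the reacting atoms there? The carbon end of the new ring shows C10-C4 measuring 1.92 Å at the transition state. The forecast of 2.05 Å for C10-C4 came out 0.13 Å too long, which counts as a hit. The oxygen end shows O9-C6 measuring 2.36 Å. The forecast of 2.60 Å for O9-C6 came out 0.24 Å too long. For comparison, the finished ring has C10-C4 measuring 1.48 Å at the product end of the path and O9-C6 measuring 1.37 Å.

Lengths are one measure, and electrons give you another. Keep in mind that by bond order is meant the Wiberg bond order in the IAO basis, by charge the IAO charge, at B3LYP-D3(BJ)/def2-SVP. The saddle point has C10-C4 with a bond order of 0.44 at the transition state and O9-C6 with a bond order of 0.12. C10-C4 has covered 42% of the way to its product bond order, and O9-C6 has covered 11% of the way to its product bond order. On average the two forming bonds stand at 27% of their change in bond order. The blind forecast that the transition state would be early holds: the transition state is early.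

What about the bonds already present in the partners? At the saddle point you find C6-C4 with a bond order of 2.33 at the transition state, C10-O3 with a bond order of 1.85 and C1-C10 with a bond order of 1.42. Look also at the motion across the saddle point: C10-C4 makes up 86% of the stretching of the two forming bonds in the imaginary mode, and O9-C6 makes up 14% of the stretching of the two forming bonds in the imaginary mode. The two forming bonds carry a synchronicity of 0.42 at the transition state.

Where does the charge go? Partner B has given up 0.29 e of charge at the transition state, and partner A has taken up 0.29 e of charge at the transition state. On the orbital side, the gap from the HOMO of partner A to the LUMO of partner B at B3LYP-D3(BJ)/def2-SVP, 8.5 eV, is larger than the gap from the HOMO of partner B to the LUMO of partner A at B3LYP-D3(BJ)/def2-SVP, 5.1 eV.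

That leaves the energies, and you need their convention first: barriers are counted from the complex of the two partners; unless something else is named they are given in free energy (low modes after Grimme, 1 M), in the gas phase, at M06-2X/def2-TZVP//B3LYP-D3(BJ)/def2-SVP. The overall step comes with a reaction energy in free energy (low modes after Grimme, 1 M) between the minima at the two ends of the path at M06-2X/def2-TZVP//B3LYP-D3(BJ)/def2-SVP in the gas phase that comes to -43.0 kcal/mol. The climb to the saddle point comes out as a barrier in free energy (low modes after Grimme, 1 M) above the complex of the two partners at M06-2X/def2-TZVP//B3LYP-D3(BJ)/def2-SVP in the gas phase that comes to 29.7 kcal/mol. The blind forecast of 26.0 kcal/mol for the barrier in free energy (low modes after Grimme, 1 M) above the complex of the two partners at M06-2X/def2-TZVP//B3LYP-D3(BJ)/def2-SVP in the gas phase came out 3.7 kcal/mol too low.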